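What stands on the reacting atoms? In `CC(=O)[C:5]#[N+:7][O-:2]` the carbon C5 carries an acetyl group and is joined through N7 to the oxide oxygen O2. In `CS[C:6]#[C:1]C` the triple bond runs between C6, which bears a methylthio group, and C1, which bears a methyl group. The bond C5-C6 forms and the bond O2-C1 forms, and the reacting atoms make a ring of five atoms at the transition state. The product is `CSc1c(C(C)=O)noc1C`.

What would one expect from these structures alone? The forecaster reasoned that the acetyl group pulls electron density out of the dipole and that the methylthio group donates into the alkyne. It reasoned that such a matched pair should have an easier climb than an unsubstituted pair would. The forecaster expected a strongly negative reaction energy, since two new sigma bonds would arise inside an aromatic heterocycle.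

How high is the climb? A convention comes before any energy: unless something else is named, an energy here is an electronic energy at ωB97M-V/def2-TZVP on geometries from B3LYP-D3(BJ)/def2-SVP in the gas phase, and a barrier is counted from the separated molecules. The calculation finds a barrier of 13.8 kcal/mol in electronic energy above the separated molecules at ωB97M-V/def2-TZVP//B3LYP-D3(BJ)/def2-SVP in the gas phase. The blind forecast of 12.0 kcal/mol for the barrier in electronic energy above the separated molecules at ωB97M-V/def2-TZVP//B3LYP-D3(BJ)/def2-SVP in the gas phase came out 1.8 kcal/mol too low, which counts as a hit. On the energy of the whole step, the blind forecast of -63.0 kcal/mol for the reaction energy in electronic energy between the separate, relaxed molecules of the two sides at ωB97M-V/def2-TZVP//B3LYP-D3(BJ)/def2-SVP in the gas phase came out 24.8 kcal/mol too high.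

What does the kind of energy do to this number? With the vibrations included, going from electronic energy to electronic energy with zero-point energy at B3LYP-D3(BJ)/def2-SVP in the gas phase moves the barrier, counted from the separated molecules, by 0.5 kcal/mol, which counts as about the same. The enthalpy of activation is the difference in heat content between the saddle point and the starting point, thermal terms included. For this system going from electronic energy to enthalpy at B3LYP-D3(BJ)/def2-SVP in the gas phase moves the barrier, counted from the separated molecules, by 0.1 kcal/mol, which counts as about the same. The free energy is another matter: going from electronic energy to free energy (harmonic, 1 atm) at B3LYP-D3(BJ)/def2-SVP in the gas phase raises the barrier, counted from the separated molecules, by 13.5 kcal/mol. With the low modes treated after Grimme and the other standard state, the same saddle point has a barrier of 25.7 kcal/mol in free energy (low modes after Grimme, 1 M) above the separated molecules at ωB97M-V/def2-TZVP//B3LYP-D3(BJ)/def2-SVP in the gas phase.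

From where is the count taken? The two partners can form a complex, which is a second starting point. Counted from there, the computed value is a barrier of 20.8 kcal/mol in electronic energy above the complex of the two partners at ωB97M-V/def2-TZVP//B3LYP-D3(BJ)/def2-SVP in the gas phase.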